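Notes to self on the fork. Same two starting molecules every time: the chlorinated diene `Cl[C:7]([CH:6]=[CH2:5])=[CH2:8]` and the unsaturated five-membered lactone `O=C1OC[CH:2]=[CH:3]1`. The diene ends are C5 and C8, and the chlorine stands on C7, next to C8. The lactone alkene is C2 and C3, where C3 is bonded to the carbonyl carbon and C2 to the ring methylene group. In every path two new carbon-carbon bonds form and the reacting atoms make a ring of six atoms at the transition state. What differs is the pairing of the ends and the shape name.

Meta pairing: C5-C2 forms and C8-C3 forms. Para pairing: C5-C3 forms and C8-C2 forms. Each pairing comes as endo and as exo, giving four paths. For reference, the exo meta path written out is `Cl[C:7]([CH:6]=[CH2:5])=[CH2:8].O=C1OC[CH:2]=[CH:3]1>>O=C1OC[C@H:2]2[CH2:5][CH:6]=[C:7](Cl)[CH2:8][C@@H:3]12`, and the endo para product is `O=C1OC[C@H:2]2[CH2:8][C:7](Cl)=[CH:6][CH2:5][C@@H:3]12`. In all four, C6-C7 rises to a double bond, while C5-C6 and C7-C8 each drop to a single bond, and the lactone alkene bond drops to a single bond too.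

Open questions. How long are the two new bonds at each saddle point? How far have they come? How high is each barrier, and does the calculation separate the four?

One convention for reading progress: bond orders are Wiberg bond orders in the IAO basis, at B3LYP-D3(BJ)/def2-SVP.

Exo meta. Here C8-C3 at the transition state of the exo meta path, 2.29 Å, is longer than C5-C2, 2.21 Å. On progress, C5-C2 stands at 37% of its change in bond order at the transition state of the exo meta path, and C8-C3 stands at 32% of its change in bond order.

Endo para, the other pairing. Here C5-C3 at the transition state of the endo para path, 2.34 Å, is longer than C8-C2, 2.17 Å. In bond-order terms, C5-C3 stands at 29% of its change in bond order at the transition state of the endo para path, and C8-C2 stands at 40% of its change in bond order.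

Endo meta. The optimised saddle point has 2.19 Å for C5-C2 and 2.31 Å for C8-C3 at the transition state of the endo meta path. Then C5-C2 stands at 38% of its change in bond order, and C8-C3 stands at 31% of its change in bond order.

Exo para. The saddle point shows 2.36 Å for C5-C3 and 2.16 Å for C8-C2 at the transition state of the exo para path. Again in bond orders, C5-C3 stands at 29% of its change in bond order, and C8-C2 stands at 40% of its change in bond order.

Where on the path do these saddle points sit? Computed answer: the transition state is early in all four paths.

Now the energies. Convention for these notes: barriers are counted from the separated molecules; unless something else is named they are given in electronic energy, in the gas phase, at ωB97M-V/def2-TZVP//B3LYP-D3(BJ)/def2-SVP.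

The exo meta path has a barrier of 21.0 kcal/mol in electronic energy above the separated molecules at ωB97M-V/def2-TZVP//B3LYP-D3(BJ)/def2-SVP in the gas phase on the exo meta path. The endo para path comes to a barrier of 19.8 kcal/mol in electronic energy above the separated molecules at ωB97M-V/def2-TZVP//B3LYP-D3(BJ)/def2-SVP in the gas phase on the endo para path. The endo meta path shows a barrier of 21.1 kcal/mol in electronic energy above the separated molecules at ωB97M-V/def2-TZVP//B3LYP-D3(BJ)/def2-SVP in the gas phase on the endo meta path. The exo para path has a barrier of 20.5 kcal/mol in electronic energy above the separated molecules at ωB97M-V/def2-TZVP//B3LYP-D3(BJ)/def2-SVP in the gas phase on the exo para path. Across the four the calculation finds a range of 1.3 kcal/mol between the lowest and the highest value of the barrier in electronic energy above the separated molecules at ωB97M-V/def2-TZVP//B3LYP-D3(BJ)/def2-SVP in the gas phase in the series.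

Do the products tell the paths apart? For the reaction energies, in rising order of the reaction energy in electronic energy between the separate, relaxed molecules of the two sides at ωB97M-V/def2-TZVP//B3LYP-D3(BJ)/def2-SVP in the gas phase: the endo meta path, -44.7 kcal/mol, and the endo para path, -44.7 kcal/mol, and the exo meta path, -44.7 kcal/mol, and the exo para path, -44.7 kcal/mol, about the same.

Pairwise, one question at a time. What does changing the pairing do within endo? Result: from the endo meta path to the endo para path the barrier in electronic energy above the separated molecules at ωB97M-V/def2-TZVP//B3LYP-D3(BJ)/def2-SVP in the gas phase goes down by 1.3 kcal/mol, from 21.1 kcal/mol to 19.8 kcal/mol. And going from exo meta to endo para? There, from the exo meta path to the endo para path the barrier in electronic energy above the separated molecules at ωB97M-V/def2-TZVP//B3LYP-D3(BJ)/def2-SVP in the gas phase goes down by 1.2 kcal/mol, from 21.0 kcal/mol to 19.8 kcal/mol. What does the shape do within the meta pairing? Side by side, the barrier in electronic energy above the separated molecules at ωB97M-V/def2-TZVP//B3LYP-D3(BJ)/def2-SVP in the gas phase on the endo meta path, 21.1 kcal/mol, and that on the exo meta path, 21.0 kcal/mol, are about the same.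

That leaves the two para paths. For these, the barrier in electronic energy above the separated molecules at ωB97M-V/def2-TZVP//B3LYP-D3(BJ)/def2-SVP in the gas phase of the endo para path and that of the exo para path lie 0.7 kcal/mol apart, which counts as about the same. Verdict to remember: the endo para path and the exo para path lie too close to name a winner.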